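At the reactant end of the path every bond stands as the left side of this scheme draws it: `CCC[CH2:5][OH:9].N#Cc1cccc([CH:8]=[O:2])c1>>CCC[CH:5]=[O:9].N#Cc1cccc([CH2:8][OH:2])c1`. As drawn, from left to right, this step is an uncatalysed transfer of two hydrogens from an alcohol to a carbonyl group. On the left, C5 is the terminal carbon of a chain of four carbons; it carries O9 and two hydrogens, among them H5, and O9 carries H9. The second molecule has a benzene ring with two substituents in a meta relation, a cyano group and an aldehyde group, whose carbon C8 is doubly bonded to O2 and bears one hydrogen. The cyano group is drawn alike on both sides. On the right, C5 is the carbon of the aldehyde group in `CCC[CH:5]=[O:9]`, and C8 is the carbon that bears the alcohol oxygen in `N#Cc1cccc([CH2:8][OH:2])c1`. H5 has passed from C5 to C8, and H9 from O9 to O2. Two bonds break, H5-C5 and O9-H9, and two form, H5-C8 and H9-O2. C5-O9 rises to a double bond and C8-O2 drops to a single bond. The drawing leaves open how the four bonds share the path, how high the path climbs and where its summit lies.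

What follows is electronic energy at B3LYP-D3(BJ)/def2-SVP in the gas phase, with each barrier counted from the complex of the two partners, wherever nothing else is named. Further, by bond order is meant the Wiberg bond order in the IAO basis, by charge the IAO charge. The atoms to look at are H5, with C5 and C8, and H9, with O9 and O2. Once 2% of the stretch of the path in which the bonds change lies behind, the electronic energy at B3LYP-D3(BJ)/def2-SVP in the gas phase has come to 5.6 kcal/mol above the complex of the two partners; H5-C8 measures 2.03 Å (bond order 0.04), H9-O2 measures 1.68 Å (0.09), H5-C5 measures 1.11 Å (0.90), O9-H9 measures 0.97 Å (0.78).

Do H5-C8 and H9-O2 change together or one after the other? Along the path H9-O2 and H5-C8 change together. And H5-C5 and O9-H9, the two bonds that break? Along the path H5-C5 and O9-H9 change together. The path runs in one stage. Where does the transition state lie in the stretch that carries H5 from C5 to C8? The transition state comes at 54% of the stretch of the path in which the bonds change. The transition state for H5 and H9 has a 27.2 kcal/mol barrier above the complex of the two partners, in electronic energy at B3LYP-D3(BJ)/def2-SVP in the gas phase. The same transition state has a 33.0 kcal/mol barrier above the complex of the two partners, in electronic energy at ωB97M-V/def2-TZVP//B3LYP-D3(BJ)/def2-SVP in the gas phase. Judged by H5-C8, H9-O2, H5-C5 and O9-H9, is this transition state early, central or late? Early or late is judged here by the bond orders: on average the four forming and breaking bonds have come 51% of their way at the transition state (early under 40%, late over 60%), which makes it central; the place on the way, in per cent of the stretch, is a second measure. Which of these four bonds has come furthest at that point? H5-C8, H9-O2, H5-C5 and O9-H9 are about equally far along at the transition state.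

The next place to look is H5 at C8 and H9 at O2. Once 100% of the stretch of the path in which the bonds change lies behind, the electronic energy at B3LYP-D3(BJ)/def2-SVP in the gas phase has come to 7.2 kcal/mol above the complex of the two partners; H5-C8 measures 1.11 Å (bond order 0.89), H9-O2 measures 0.98 Å (0.76), H5-C5 measures 1.99 Å (0.04), O9-H9 measures 1.63 Å (0.11). The point at 100% of that stretch is not the path's end: its energy stands 9.7 kcal/mol above the minimum at the product end of the path. For the step as a whole, the calculation gives a reaction energy that comes to -2.5 kcal/mol between the minima at the two ends of the path, in electronic energy at B3LYP-D3(BJ)/def2-SVP in the gas phase.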